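`O=[C:5]([N:2]=[N+:3]=[N-:6])[C:7]1(c2ccc(Br)cc2)CCC1`

Start at the reacting atoms: C7 carries a bromophenyl group and belongs to a saturated ring, and its neighbour C5 is a carbonyl carbon that holds the azide chain N2, N3, N6: `O=[C:5]([N:2]=[N+:3]=[N-:6])[C:7]1(c2ccc(Br)cc2)CCC1>>[N:6]#[N:3].O=[C:5]=[N:2][C:7]1(c2ccc(Br)cc2)CCC1`. The step drawn here, read from left to right, is a Curtius rearrangement.

The left side is one molecule, an acyl azide. C5 has three neighbours: its oxygen, N2 and C7. The azide chain is drawn with a double bond from N2 to N3 and another from N3 to N6, with a formal plus on N3 and a formal minus on N6. C7 has four carbon neighbours: C5, the ipso carbon of the aryl group and two methylene carbons of the ring. The aryl group is a phenyl ring with bromine para to C7. The saturated ring is a cyclobutane, four carbons in all.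

The right side has two molecules, dinitrogen and an isocyanate, and neither carries a formal charge. Dinitrogen is made of N3 and N6. In the isocyanate, C5 has two neighbours, its oxygen and N2, with a double bond to each, and N2 is bonded to C5 and C7.

Reading across, C7-N2 is the new bond. C7-C5 is lost: C7 passes from C5 to N2. N2-N3 breaks, and that cuts N3 and N6 away from the rest of the molecule. C5-N2 rises to a double bond. N3-N6, drawn double on the left, is a triple bond on the right.

Each reaction energy is taken between the separate, relaxed molecules of the two sides; the comparison is of electronic energies in the gas phase; the two levels differ in how the energy is computed, not in the structures: the geometries are those of B3LYP-D3(BJ)/def2-SVP. At B3LYP/def2-SVP this step's reaction energy is -47.1 kcal/mol; at B3LYP-D3(BJ)/def2-SVP it is -43.4 kcal/mol, a shift of +3.7 kcal/mol. For this class (224 counted steps), shifts run from +2.4 kcal/mol to +3.8 kcal/mol in eight cases of ten, with a median of +3.2 kcal/mol; this step, one of those counted, lies inside that span. As to a further step of the class, add 3.2 kcal/mol to its reaction energy at B3LYP/def2-SVP to estimate the one at B3LYP-D3(BJ)/def2-SVP; 0.8 kcal/mol is the margin, as far as that span reaches from the median; it is the shift's spread that the margin measures: how near either level comes to the true value is another matter. On this step: -47.1 kcal/mol plus 3.2 kcal/mol gives -43.9 kcal/mol, against -43.4 kcal/mol at B3LYP-D3(BJ)/def2-SVP; the difference, 0.5 kcal/mol, is inside the margin. With the geometries unchanged, a better level, ωB97M-V/def2-TZVP, gives this step a reaction energy of -53.1 kcal/mol.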